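Problem. For the rearrangement `C[N:4]([CH:8]=[O:5])[C:1](C)([OH:2])[C:10](=O)O>>C[N:4]([CH:8]([OH:5])[C:10](=O)O)[C:1](C)=[O:2]`, what are the barrier and the reaction energy? On the convention: energies are given in electronic energy at B3LYP-D3/TZVP in the gas phase, unless something else is named, and a barrier is counted from the reactant as the data set optimised it on its own. The RGD1 data set gives the energies, at B3LYP-D3/TZVP; ours, on the set's geometries, are the bond orders and charges, at B3LYP-D3(BJ)/def2-SVP; the set assigned the saddle point to this reaction with a trained classifier, and it reports no path followed from it at a DFT level.

Solution. Begin with the drawn structures. In the reactant, N4 carries a methyl group, the formyl carbon C8 and the quaternary carbon C1. C1 in turn bears a methyl group, the hydroxyl group with O2 and H2, and the carboxyl carbon C10. In the product, the carboxyl group stands on C8, O5 has become a hydroxyl oxygen carrying the former H2, and C1 is the carbonyl carbon of an acetamide. Four bonds must therefore be exchanged. C10-C1 breaks and C8-C10 forms, which hands the carboxyl group from one neighbour of nitrogen to the other. O2-H2 breaks and O5-H2 forms, which hands the proton from one oxygen to the other. Beside these, C1-O2 rises to a double bond and C8-O5 drops to a single bond. Both sides consist of one molecule, and the reacting atoms form a ring of six at the transition state.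

What would one expect from the structures alone? The forecaster reasoned that the lone pair on O2 would push out the carboxyl carbon with its electron pair, and that C8 would capture it while O5 takes up the proton. It reasoned that the shift of carbon over nitrogen would be the costly part, since a carboxyl carbon should be a poor migrating group. The forecaster concluded that the barrier should be that of a demanding neutral rearrangement. It pictured a stretched new carbon-carbon bond at the saddle point. The proton was thought to sit in a comfortable ring, so the forecaster expected it to lie about equally shared between the two oxygens.

How high is the barrier? The calculation gives a 69.0 kcal/mol barrier in electronic energy at B3LYP-D3/TZVP in the gas phase (above the reactant as the data set optimised it on its own). On this height: the blind forecast of 43.0 kcal/mol for the barrier in electronic energy at B3LYP-D3/TZVP in the gas phase (above the reactant as the data set optimised it on its own) lies 26.0 kcal/mol under the calculated value.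

Where do the atoms stand at the saddle point? The calculated geometry has C8-C10 at 2.44 Å and O5-H2 at 1.04 Å and C10-C1 at 2.27 Å and O2-H2 at 1.51 Å at the transition state. On the new carbon-carbon contact: the forecast of 2.15 Å for C8-C10 is 0.29 Å shorter than the calculated value. On the old bond to the proton: the forecast of 1.20 Å for O2-H2 is 0.31 Å shorter than the calculated value.

How far has each bond changed there? For what follows, the bond orders are of Wiberg's kind, in the IAO basis and the charges are IAO charges, at B3LYP-D3(BJ)/def2-SVP on the data set's geometries. On the proton's two bonds: O2-H2 has made 79% of its change in bond order at the transition state, and O5-H2 has made 78% of its change in bond order. On the carboxyl group's two bonds: C10-C1 has made 69% of its change in bond order, and C8-C10 has made 19% of its change in bond order. Comparing the two forming bonds, the bond order of C8-C10 at the transition state, 0.17, is smaller than that of O5-H2, 0.63. The migrating carbon and its two partners appear as C10 with a charge of 0.21 e at the transition state, C1 with a charge of 0.41 e and C8 with a charge of 0.31 e. As for the two carbon-oxygen bonds, the calculation gives C1-O2 with a bond order of 1.56 and C8-O5 with a bond order of 1.37. Over the whole set, the four forming and breaking bonds have made 61% of their change in bond order on average, and this is a late transition state.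

What remains is the balance of the two sides. Reactant and product hold the same kinds of groups: an amide carbonyl, a hydroxyl group next to nitrogen and a carboxyl group. The calculation gives a reaction energy in electronic energy at B3LYP-D3/TZVP in the gas phase (between the molecules of the two sides, each as the data set optimised it on its own) that comes to -2.0 kcal/mol. For the way back it gives a reverse barrier in electronic energy at B3LYP-D3/TZVP in the gas phase (above the product as the data set optimised it on its own) that comes to 71.0 kcal/mol.

In short: a barrier of 69.0 kcal/mol in electronic energy at B3LYP-D3/TZVP in the gas phase (above the reactant as the data set optimised it on its own); a reaction energy of -2.0 kcal/mol in electronic energy at B3LYP-D3/TZVP in the gas phase (between the molecules of the two sides, each as the data set optimised it on its own).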